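The groups on and next to the reacting atoms can be read directly from the reaction as drawn: `[CH:4]#[N+:8][S-:7].CN(C)C(=O)[CH:3]=[C:6](C)C>>CN(C)C(=O)[C@@H:3]1[S:7][N:8]=[CH:4][C:6]1(C)C`. The step drawn here, read from left to right, is a 1,3-dipolar cycloaddition of a nitrile sulfide to an alkene. The nitrile sulfide, `[CH:4]#[N+:8][S-:7]`, is a chain of three heavy atoms, C4, N8 and S7. C4 carries one hydrogen and no other group, and a triple bond joins it to N8. N8 bears a formal positive charge and carries no substituent. S7 stands at the other end of the chain, bears a formal negative charge and also carries no substituent. The alkene, `CN(C)C(=O)[CH:3]=[C:6](C)C`, has two differently substituted carbons in its double bond. C6 carries two methyl groups and no hydrogen. C3 carries one hydrogen and the dimethylamide group, which is attached to C3 through its carbonyl carbon. That carbonyl carbon therefore stands directly next to a reacting atom, while the amide nitrogen, with its own two methyl groups, stands one atom further out. No bond of the dimethylamide group changes in the drawn step.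

Two bonds form, C4-C6 and S7-C3. The new bond C4-C6 joins the hydrogen-bearing carbon of the nitrile sulfide to the alkene carbon with the two methyl groups. The new bond S7-C3 joins the sulfur end to the alkene carbon with the dimethylamide group. Neither of the remaining changes breaks a link between atoms: C4-N8 is a triple bond on the left and a double bond on the right, and C6-C3 drops to a single bond. The link between S7 and N8 is drawn single on both sides. The product, `CN(C)C(=O)[C@@H:3]1[S:7][N:8]=[CH:4][C:6]1(C)C`, contains a five-membered ring, and its atoms read C3, S7, N8, C4, C6 in order around the ring. It carries no formal charges. In this ring C4 keeps its hydrogen, C6 is a ring carbon with two methyl groups, and C3 is a stereocentre bearing hydrogen and the dimethylamide group. The two substituted carbons, C3 and C6, are neighbours in the ring.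

At B3LYP-D3(BJ)/def2-SVP in the gas phase: electronic energies, counted from the complex of the two partners; a bond's progress is the share made of its change in Wiberg bond order between the path's two ends. 16.1 kcal/mol is the barrier, -29.6 kcal/mol the reaction energy. The saddle point has C4-C6 at 2.14 Å (bond order 0.32) and S7-C3 at 2.90 Å (bond order 0.21). At the saddle point the two forming bonds have come 28% of their way on the mean; its class, 410 steps computed alike, has a median of 27%, with eight of ten from 22% to 32%: this step lies inside that span. Cut in two at their median reaction energy, -33.6 kcal/mol, these steps part so: the more downhill half has its saddle points at a median of 26%, the other half at 29%: in this class the bonds have come less far at the saddle points of the more downhill steps; this step is of the less downhill half. Over 87 classes computed alike the classes' saddle points lie at a median of 27% in the most downhill third of the classes, by their median reaction energies (-107.9 kcal/mol to -31.5 kcal/mol), of 39% in the middle third and of 51% in the third at the uphill end (-9.5 kcal/mol to +39.7 kcal/mol); this step's class, at -33.6 kcal/mol, stands in the first third; for related steps textbooks know this direction, the more downhill the earlier the saddle point, as the Hammond postulate. In this step's class the bonds have come within 5 points of the class's median in eight of ten or more of the steps: so much to allow for on a next step of the class; less far the more downhill that next step is. With the geometries unchanged, a better level, ωB97M-V/def2-TZVP, gives this step a reaction energy of -40.0 kcal/mol. At ωB97M-V/def2-TZVP the median reaction energy for this step's class would be about -44 kcal/mol in place of -33.6 kcal/mol.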